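I start with the drawing: `CC(C)(C)[C:1]#[N+:6][N-:5]C.OC[C:7]#[CH:4]>>CC(C)(C)[c:1]1[n:6][n:5](C)[cH:4][c:7]1CO`. C1 carries a tert-butyl group. N5 carries a methyl group. N6 stands between those two atoms. In the other partner, C7 bears the hydroxymethyl group. C4 is the end of the triple bond and bears a hydrogen. As drawn, from left to right, this step is a 1,3-dipolar cycloaddition of a nitrile imine to an alkyne.

I mark what must change. C1-C7 forms. N5-C4 forms. So two bonds form, and the ring at the transition state has five atoms. In the product C7 is bonded to C1, so the hydroxymethyl group and the tert-butyl group end up on neighbouring ring atoms.

Before any number, I ask what the structures alone would suggest. The forecaster reasoned that the hydroxymethyl group would do little for the alkyne. It expected a moderate orbital match between the partners. The forecaster reasoned that the tert-butyl group would raise the barrier somewhat. It expected the tert-butyl group opposite the hydroxymethyl group to add a further cost. For the energy of the whole step, the forecaster reasoned that two pi bonds would give way to two new sigma bonds, and that the new ring would add a further gain. It expected the meeting of those two groups to trim the energy released a little.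

Now I need the climb. Unless something else is named, barriers are counted from the separated molecules and given in electronic energy, in the gas phase, at ωB97M-V/def2-TZVP//B3LYP-D3(BJ)/def2-SVP. I get a 5.9 kcal/mol barrier above the separated molecules, in electronic energy at ωB97M-V/def2-TZVP//B3LYP-D3(BJ)/def2-SVP in the gas phase. The blind forecast of 13.0 kcal/mol for the barrier in electronic energy above the separated molecules at ωB97M-V/def2-TZVP//B3LYP-D3(BJ)/def2-SVP in the gas phase turned out 7.1 kcal/mol too high.

Next I move the zero to the complex. From there I read a 9.4 kcal/mol barrier above the complex of the two partners, in electronic energy at ωB97M-V/def2-TZVP//B3LYP-D3(BJ)/def2-SVP in the gas phase. Now I compare the two zeros on the method that made the geometries. Counted from the complex of the two partners the barrier in electronic energy at B3LYP-D3(BJ)/def2-SVP in the gas phase is 4.7 kcal/mol higher than counted from the separated molecules. The depth of the complex is no sharp number here: in a double-zeta basis close partners borrow each other's basis functions, and that lowers both the complex and the transition state by a few kcal/mol against the separated molecules.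

Next I hold the structures still and change only the method. Keeping the structures of the saddle point and of the minima on both sides as B3LYP-D3(BJ)/def2-SVP gave them, the barrier in electronic energy above the separated molecules in the gas phase is 2.6 kcal/mol at B3LYP-D3(BJ)/def2-SVP, 4.1 kcal/mol at M06-2X/6-31G(d), 7.4 kcal/mol at ωB97X-D/def2-TZVP and 5.9 kcal/mol at ωB97M-V/def2-TZVP. I take one shift on its own. In electronic energy in the gas phase, the change from B3LYP-D3(BJ)/def2-SVP to M06-2X/6-31G(d)//B3LYP-D3(BJ)/def2-SVP raises the barrier, counted from the separated molecules, by 1.5 kcal/mol. The second shift comes next. In electronic energy in the gas phase, the change from B3LYP-D3(BJ)/def2-SVP to ωB97X-D/def2-TZVP//B3LYP-D3(BJ)/def2-SVP raises the barrier, counted from the separated molecules, by 4.8 kcal/mol.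

I finish with where the step leads. The path ends with a reaction energy of -109.1 kcal/mol between the minima at the two ends of the path, in electronic energy at ωB97M-V/def2-TZVP//B3LYP-D3(BJ)/def2-SVP in the gas phase. The method of the geometries gives a reaction energy of -107.1 kcal/mol between the minima at the two ends of the path, in electronic energy at B3LYP-D3(BJ)/def2-SVP in the gas phase. The free molecules show a reaction energy of -113.4 kcal/mol between the separate, relaxed molecules of the two sides, in electronic energy at ωB97M-V/def2-TZVP//B3LYP-D3(BJ)/def2-SVP in the gas phase. The blind forecast of -70.0 kcal/mol for the reaction energy in electronic energy between the separate, relaxed molecules of the two sides at ωB97M-V/def2-TZVP//B3LYP-D3(BJ)/def2-SVP in the gas phase turned out 43.4 kcal/mol too high.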